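The bonds to be made and broken are read from the reaction as drawn, `CC(C)O[C:4]1=[CH:8][C@H:6]2O[C@@H:5]1[CH:3]=[CH:2]2>>CC(C)O[c:4]1[cH:8][cH:6]o[cH:5]1.[CH:2]#[CH:3]`: C6-C2 and C5-C3 break, and the new double and triple bonds arise between atoms already joined. As drawn, from left to right, this step is a retro-Diels-Alder loss of an alkyne from a 7-oxanorbornadiene to a furan. The reactant, `CC(C)O[C:4]1=[CH:8][C@@H:6]2[CH:2]=[CH:3][C@H:5]1O2`, is a bicycle in which one oxygen atom bridges a six-membered carbon ring. C5 and C6 are its bridgeheads, and each breaking bond joins one bridgehead to one end of the C3-C2 double bond. With both bonds gone, C2 and C3 make up the ethyne `[CH:2]#[CH:3]`, in which C3-C2 rises to a triple bond. C5, C4, C8, C6 and the bridging oxygen make up the ring of the furan `CC(C)O[c:4]1[cH:8][cH:6]o[cH:5]1`. Within that ring, C8-C4, a double bond in the reactant, drops to a single bond, while C6-C8 and C4-C5 each rise to a double bond. The sole substituent on these carbon atoms is the isopropoxy group at C4, and C2, C3, C5, C6 and C8 each carry one hydrogen. C5 is the bridgehead next to C4, so C5-C3 and C6-C2 are different bonds as drawn. The class is one in which one molecule becomes two; the level is B3LYP-D3(BJ)/def2-SVP in the gas phase, for geometries and harmonic frequencies too; the two reaction energies told here are taken between the separate, relaxed molecules of the two sides, as the product side's energy less the reactant side's. This step has an electronic reaction energy of 18.6 kcal/mol; with zero-point energy it stands at 14.3 kcal/mol: a correction of -4.3 kcal/mol. The correction is a change in zero-point energy, the energy that every vibration keeps even at absolute zero: where one molecule splits, some of its vibrations turn into translation and rotation of the two parts, which takes from the product side's zero-point energy. Over 8,144 computed steps of every class in which one molecule becomes two (up to 24 non-hydrogen atoms), the corrections centre on a median of -3.8 kcal/mol, with four in five between -5.0 kcal/mol and -2.4 kcal/mol; for any such step of a class not counted here: take 3.8 kcal/mol off its electronic reaction energy; margin 1.4 kcal/mol. The 242 steps counted for this class have their median correction at -3.8 kcal/mol, and four in five of the corrections lie between -4.4 kcal/mol and -3.0 kcal/mol; this step lies inside that range. To estimate the reaction energy with zero-point energy of a further step of this class, take 3.8 kcal/mol off its electronic reaction energy and allow 0.8 kcal/mol, that range's farthest reach from its median; neither margin says how accurate a reaction energy is at this level: each measures the spread of the correction. For this step the count of molecules alone leads to 14.8 kcal/mol, the calculation to 14.3 kcal/mol: a gap of 0.5 kcal/mol, inside the count's margin of 1.4 kcal/mol. With the class's median instead, 18.6 kcal/mol less 3.8 kcal/mol makes 14.8 kcal/mol, 0.5 kcal/mol away from the computed 14.3 kcal/mol, inside the class's margin of 0.8 kcal/mol; here the two rules come equally near.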